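At the reactant end of the path stands the amine oxide `C[N+:8](C)([O-:1])[C@H:3]1CC[CH2:6]1`, with every bond still as drawn. The nitrogen N8 carries a formal positive charge and four substituents: two methyl groups, the oxygen O1 with its formal negative charge, and the ring carbon C3. C3 belongs to a four-membered carbon ring, and its ring neighbour C6 bears the hydrogen H6. The products are the hydroxylamine `C[N:8](C)[OH:1]` and the cyclic alkene `C1C[CH:6]=[CH:3]1`. Reading the two sides against each other gives the list of changes. H6-O1 forms. H6-C6 breaks. C3-N8 breaks. C6-C3 rises to a double bond. The formal charges on N8 and O1 are gone in the product, where O1 holds the former H6 and N8 has three substituents.

The drawn structures leave several things open. Does the hydrogen leave C6 as it arrives at O1, or is there a gap between the two events? Where on the path does the transition state lie? How high is the barrier? Is there one stage or are there several?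

Two conventions are needed to follow the path. For the bonds, by bond order is meant the Wiberg bond order in the IAO basis. For the energies, unless something else is named, an energy here is an electronic energy at B3LYP-D3(BJ)/def2-SVP in the gas phase, and a barrier is counted from the minimum at the reactant end of the path.

The place to begin is near the start of the stretch, and the things to look at there are the distance between O1 and the hydrogen it is to take, the bond that still holds this hydrogen to the ring, and the link between ring and nitrogen. In the calculation, 4% into the stretch of the path in which the bonds change, the electronic energy at B3LYP-D3(BJ)/def2-SVP in the gas phase stands at 10.6 kcal/mol above the minimum at the reactant end of the path; H6-O1 is 1.93 Å long (bond order 0.06), H6-C6 is 1.10 Å long (0.88), C3-N8 is 1.66 Å long (0.79).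

The next matter is the hydrogen itself, which has two partners, the carbon it leaves and the oxygen it goes to. As for these two bonds, along the path H6-C6 and H6-O1 change together. In detail, H6-C6 reaches half of its change at 49% of the stretch of the path in which the bonds change, and H6-O1 reaches half of its change at 50% of that stretch. For the link between ring and nitrogen, C3-N8 reaches half of its change at 46% of that stretch.

Now the top of the path can be located. By the computed profile, the transition state lies at 50% of that stretch, and judged by how far the bond changes have come, the transition state is central. On the state of the three bonds there, at the transition state, H6-O1, H6-C6 and C3-N8 are about equally far along. On the number of stages, the path has a single stage.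

How high is this top? The path's own profile has a barrier in electronic energy above the minimum at the reactant end of the path at B3LYP-D3(BJ)/def2-SVP in the gas phase that comes to 26.1 kcal/mol. A single-point energy on the same geometries yields a barrier in electronic energy above the minimum at the reactant end of the path at ωB97M-V/def2-TZVP//B3LYP-D3(BJ)/def2-SVP in the gas phase that comes to 34.6 kcal/mol.

What remains is the product end of the stretch. There the hydrogen is to be sought at the oxygen, the ring carbon C6 is to be checked for what it still has of H6, and the two fragments are to be judged by the distance between C3 and N8. The computed path shows that 97% into the stretch of the path in which the bonds change, the electronic energy at B3LYP-D3(BJ)/def2-SVP in the gas phase stands at 13.7 kcal/mol above the minimum at the reactant end of the path; H6-O1 is 0.99 Å long (bond order 0.80), H6-C6 is 1.98 Å long (0.06), C3-N8 is 2.49 Å long (0.08).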